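`[H]/N=[CH:3]/[C:7](N)(C=O)[C-:8]=[NH2+:4]`

You begin with the bonds that have to be made and broken, C8-C3 and C7-C3, in this step: `[H]/N=[CH:3]/[C:7](N)(C=O)[C-:8]=[NH2+:4]>>[H]/N=[CH:3]/[C:8]([NH2:4])=[C:7](\N)C=O`. The class of this step gathers steps that start from one molecule, drawn from a public data set and recomputed alike, in each of which, as here, a carbon-carbon bond forms, a carbon-carbon bond breaks, a carbon-carbon single bond becomes a double bond and a carbon-nitrogen double bond becomes a single bond. Membership goes by the changing bonds and by which of them share an atom, not by what else the molecule bears; the largest member has 10 non-hydrogen atoms.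

What do you have in front of you on the left? An open chain, with no ring anywhere in it. C7 bears four groups: an amino group, a formyl group, the imine carbon C3 and the carbon C8. C3 carries one hydrogen and a double bond to an imine nitrogen, which bears one hydrogen of its own. C8 has two neighbours, C7 and N4, and carries a formal negative charge. N4 carries two hydrogens and a formal positive charge, and the molecule as a whole is neutral.

Which atom changes its partner? C3 does: C7-C3 breaks and C8-C3 forms, and the imine group stays on C3 as it passes across. At the saddle point, C3, C7 and C8 form a three-membered ring, and N4 lies outside it.

What is new in the product? C8-C7 rises to a double bond, and C8-N4 drops to a single bond, which makes N4 an amino group on C8. C8 now bears C3, and neither formal charge remains.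

Geometries from B3LYP-D3(BJ)/def2-SVP; on them electronic energies in the gas phase, barriers from the minimum at the reactant end of the path. From B3LYP-D3(BJ)/def2-SVP to ωB97M-V/def2-TZVP this step's barrier goes from 17.1 kcal/mol to 21.2 kcal/mol: by +4.1 kcal/mol. The class's own record, 137 steps computed alike: a median move of +3.5 kcal/mol, eight of ten from +1.8 kcal/mol to +5.4 kcal/mol: this step lies inside that span. Take the barrier at B3LYP-D3(BJ)/def2-SVP of a next step computed alike and add the median of its class; the barrier at ωB97M-V/def2-TZVP should lie within 1.9 kcal/mol of that: of the steps counted, eight of ten or more bear that out. Left as it stands, this step's 17.1 kcal/mol at B3LYP-D3(BJ)/def2-SVP lies 4.1 kcal/mol from its barrier at ωB97M-V/def2-TZVP; once the median is added the distance is 0.6 kcal/mol (the sum: 20.6 kcal/mol): within the allowance. This step is one of the 137 steps counted.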